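`CO[B:4](OC)[C@@H:5]1[CH:1]=[CH:8][CH:9]=[C:7]1c1ccco1>>CO[B:4](OC)[C@H:1]1[CH:5]=[C:7](c2ccco2)[CH:9]=[CH:8]1`

`CO[B:4](OC)[C@H:5]1[CH:1]=[CH:8][CH:9]=[C:7]1c1ccncc1>>CO[B:4](OC)[C@@H:1]1[CH:5]=[C:7](c2ccncc2)[CH:9]=[CH:8]1`

Each of the two reactions drawn here, read from left to right, is a [1,5]-sigmatropic shift of a boryl group around a cyclopentadiene ring.

One swap separates the two drawings: the substituent on C7 is a furan ring joined through the carbon next to its oxygen in the 2-furyl member and a pyridine ring joined through the carbon opposite its nitrogen in the 4-pyridyl member. The atom labels on the reacting part are the same in both.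

Start with the reactant. Going round the cyclopentadiene ring, the atoms are C5, C1, C8, C9 and C7, and C7 closes back onto C5. C5 is the saturated ring carbon: it has one hydrogen and holds the boron, B4, which also carries two methoxy groups. The ring double bonds are drawn at C1-C8 and C9-C7.

In the shift, B4-C1 forms and B4-C5 breaks, leaving the boron on C1, the ring neighbour of C5. C5-C7 rises to a double bond, and so does C8-C9. C1-C8 drops to a single bond, as does C9-C7.

Neither the forming bond nor the breaking bond touches C7. The changed group sits next to a reacting atom: C7 is bonded directly to C5, the carbon that gives up the boron, and has no bond to C1.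

Each product is again a cyclopentadiene. C1 is now the saturated carbon, with one hydrogen and the boron. The group stays on C7, with C5 between C7 and C1.

The geometries come from B3LYP-D3(BJ)/def2-SVP for both levels; which barrier is the lower is said only for gaps over 1.0 kcal/mol; both members' barriers are counted from the reactant at its lowest located minimum; electronic energy and the gas phase apply to every barrier here.

At B3LYP-D3(BJ)/def2-SVP the calculation gives 17.7 kcal/mol for the 2-furyl member and 14.8 kcal/mol for the 4-pyridyl member; between the two lies a gap of 2.9 kcal/mol, the 4-pyridyl member being the lower.

The 2-furyl member comes to a barrier of 17.1 kcal/mol at ωB97M-V/def2-TZVP, the 4-pyridyl member to one of 14.4 kcal/mol; the gap is 2.7 kcal/mol, and the lower barrier is the 4-pyridyl member's.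

With the change of level the 2-furyl member's barrier moves by -0.6 kcal/mol and the 4-pyridyl member's by -0.4 kcal/mol: the gap (the 4-pyridyl member's barrier less the 2-furyl member's) goes from -2.9 kcal/mol to -2.7 kcal/mol and so moves by 0.2 kcal/mol.

Among 71 counted pairs that 53 reactions of the class form, barriers move by 0.6 kcal/mol in the median, gaps by 0.6 kcal/mol, each taken without its sign; in eight of ten pairs the gap moves by 0.9 kcal/mol at most; the order that is called at B3LYP-D3(BJ)/def2-SVP, in 45 pairs, stands at ωB97M-V/def2-TZVP in 31, is turned round in none and is too close to call in 14; this pair is among those counted.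

Turning to a further pair of the class, what the gap is at B3LYP-D3(BJ)/def2-SVP serves as the estimate at ωB97M-V/def2-TZVP, and eight of ten stay within 0.9 kcal/mol of that; the barriers themselves move no further in this class: 0.6 kcal/mol in the median against 0.6 kcal/mol; these numbers leave aside how near either level comes to the truth.

The gap of this pair moves by 0.2 kcal/mol, which lies within the 0.9 kcal/mol that covers eight cases of ten; the pair's order holds: the 4-pyridyl member has the lower barrier at B3LYP-D3(BJ)/def2-SVP and at ωB97M-V/def2-TZVP.

How often such an estimate holds was counted on some computed cases of the class; for further cases it may hold less often.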